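A: Start from `[CH2:5]=[CH:3]/[CH:1]=[CH:7]\[C@@H:4](C)c1ccccc1Cl`. C4 carries H4, a methyl group and the ortho-chlorophenyl ring, and it is joined to C7. From C7 the chain runs through C1 and C3 to the terminal methylene carbon C5.
B: And the product `[CH3:5]/[CH:3]=[CH:1]\[CH:7]=[C:4](\C)c1ccccc1Cl` has the former H4 on C5. Which bonds does that shift touch?
A: H4-C4 breaks and H4-C5 forms. Along the chain, C4-C7 rises to a double bond and C7-C1 drops to a single bond. C1-C3 rises to a double bond and C3-C5 drops to a single bond.
B: So C4 ends up as an alkene carbon next to the aryl ring, and C5 becomes a methyl group. How high is the saddle point, and in which sense of the word barrier?
A: The convention comes ahead of any energy: what follows is electronic energy at ωB97M-V/def2-TZVP on geometries from B3LYP-D3(BJ)/def2-SVP in the gas phase wherever nothing else is named, with each barrier counted from the reactant at its lowest located minimum. For this hydrogen shift the calculation finds a barrier in electronic energy above the reactant at its lowest located minimum at ωB97M-V/def2-TZVP//B3LYP-D3(BJ)/def2-SVP in the gas phase that comes to 38.5 kcal/mol.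
B: That is the bare surface. What does zero-point energy do to it?
A: In the frequency calculation, going from electronic energy to electronic energy with zero-point energy at B3LYP-D3(BJ)/def2-SVP in the gas phase lowers the barrier, counted from the reactant at its lowest located minimum, by 3.4 kcal/mol. On the single-point energies this leaves a barrier in electronic energy with zero-point energy above the reactant at its lowest located minimum at ωB97M-V/def2-TZVP//B3LYP-D3(BJ)/def2-SVP in the gas phase that comes to 35.1 kcal/mol.
B: Then the thermal terms?
A: The computed result is a barrier in enthalpy above the reactant at its lowest located minimum at ωB97M-V/def2-TZVP//B3LYP-D3(BJ)/def2-SVP in the gas phase that comes to 34.6 kcal/mol.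
B: And once the entropy term enters, which way does the number go relative to the electronic one?
A: As for the direction, going from electronic energy to free energy (harmonic, 1 atm) at B3LYP-D3(BJ)/def2-SVP in the gas phase lowers the barrier, counted from the reactant at its lowest located minimum, by 2.0 kcal/mol. The same saddle point then stands at a barrier in free energy (harmonic, 1 atm) above the reactant at its lowest located minimum at ωB97M-V/def2-TZVP//B3LYP-D3(BJ)/def2-SVP in the gas phase that comes to 36.5 kcal/mol.
B: The harmonic treatment takes the softest vibrations at face value. How does the figure look with the alternative handling of them?
A: With that handling the model yields a barrier in free energy (low modes after Grimme, 1 atm) above the reactant at its lowest located minimum at ωB97M-V/def2-TZVP//B3LYP-D3(BJ)/def2-SVP in the gas phase that comes to 35.9 kcal/mol.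
B: One item remains, the standard state. What is meant by it?
A: For dissolved species the free energy refers to each one at a concentration of one mole per litre, while the gas convention refers to a pressure of one atmosphere.
B: What does the change of reference do for a step with a single molecule on each side?
A: At the molar reference the harmonic value is a barrier in free energy (harmonic, 1 M) above the reactant at its lowest located minimum at ωB97M-V/def2-TZVP//B3LYP-D3(BJ)/def2-SVP in the gas phase that comes to 36.5 kcal/mol.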